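`O[C:3](O)=[O:6].N[CH:8]=[CH2:4]`

Two new bonds have to be made here: C3-C4 forms and O6-C8 forms. In the same step the double bond C8-C4 drops to a single bond, and the carbonyl bond C3-O6 drops to a single bond. The partners are `O[C:3](O)=[O:6]` and `N[CH:8]=[CH2:4]`. C3 is the carbonyl carbon and carries two hydroxyl groups besides O6. C4 is the methylene end of the alkene, and C8 is the carbon that bears the amino group. Joining C3 to C4 and O6 to C8 gives `N[CH:8]1[O:6][C:3](O)(O)[CH2:4]1`, where both hydroxyl groups still stand on C3 and the amino group stands next to the ring oxygen. At the saddle point the reacting atoms C3, C4, C8 and O6 form a ring of four atoms.

How high is the climb to that saddle point? And how much does the answer move when the same structures are handed to another functional with another basis set? A word on bookkeeping comes before any value: energies are given in electronic energy at B3LYP-D3(BJ)/def2-SVP in the gas phase, unless something else is named, and a barrier is counted from the separated molecules.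

For the method that located the structures, the calculation gives a barrier of 37.6 kcal/mol in electronic energy above the separated molecules at B3LYP-D3(BJ)/def2-SVP in the gas phase. The structures are then kept as they are, and the two remaining functionals are taken in turn. For the next functional the calculation gives a barrier of 37.0 kcal/mol in electronic energy above the separated molecules at M06-2X/def2-TZVP//B3LYP-D3(BJ)/def2-SVP in the gas phase. Set against the starting value, going from B3LYP-D3(BJ)/def2-SVP to M06-2X/def2-TZVP//B3LYP-D3(BJ)/def2-SVP, in electronic energy in the gas phase, moves the barrier, counted from the separated molecules, by 0.5 kcal/mol, which counts as about the same. With the remaining functional the calculation gives a barrier of 35.8 kcal/mol in electronic energy above the separated molecules at ωB97M-V/def2-TZVP//B3LYP-D3(BJ)/def2-SVP in the gas phase. Here, going from B3LYP-D3(BJ)/def2-SVP to ωB97M-V/def2-TZVP//B3LYP-D3(BJ)/def2-SVP, in electronic energy in the gas phase, lowers the barrier, counted from the separated molecules, by 1.7 kcal/mol.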